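I start with which groups sit on or next to the atoms that react, as drawn: `C[C:7]([CH:1]=[CH2:3])=[CH2:6].C[CH:4]=[S:8]>>C[C:7]1=[CH:1][CH2:3][S:8][C@@H:4](C)[CH2:6]1`.

The step drawn here, read from left to right, is a hetero-Diels-Alder reaction of a diene with a thiocarbonyl compound.

On the left stands the diene, isoprene: four carbons in a row, C6, C7, C1 and C3, with double bonds at C6-C7 and C1-C3. A methyl group sits on the inner carbon C7, C1 carries one hydrogen, and C6 and C3 are the two methylene ends. Its partner is thioacetaldehyde, in which C4 carries a methyl group and one hydrogen and is double-bonded to S8. On the right stands a single molecule, a six-membered ring of five carbons and one sulfur. Two new bonds close the ring: C6-C4 forms, and C3-S8 forms. C6-C7, C1-C3 and C4-S8 each drop to a single bond, and C7-C1 rises to a double bond. In the product C4 is a stereocentre, with its configuration drawn.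

The two levels differ in how the energy is computed, not in the structures: the geometries are those of B3LYP-D3(BJ)/def2-SVP; a reaction energy is the difference between the separate, relaxed molecules of the two sides; the comparison is of electronic energies in the gas phase.

The reaction energy of this step is -41.8 kcal/mol at B3LYP-D3(BJ)/def2-SVP, -43.7 kcal/mol at ωB97M-V/def2-TZVP: a shift of -1.9 kcal/mol.

Within the class, over 160 counted steps, the shift has its median at -3.8 kcal/mol; -5.9 kcal/mol to -1.6 kcal/mol holds eight of ten; this step, one of those counted, lies inside that span.

With a further step of this class in hand, the class's rule gives that step's reaction energy at ωB97M-V/def2-TZVP as the one at B3LYP-D3(BJ)/def2-SVP less 3.8 kcal/mol, usually to within 2.2 kcal/mol (how far that span reaches from its median); what the margin covers is the shift's spread among the counted steps, not the error of either level; the margin, 2.2 kcal/mol, is more than half of the median's 3.8 kcal/mol: the rule tells which way the reaction energy shifts rather than by how much.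

On this step: -41.8 kcal/mol less 3.8 kcal/mol gives -45.6 kcal/mol, where ωB97M-V/def2-TZVP gives -43.7 kcal/mol, a gap of 1.9 kcal/mol, inside the margin; without the median shift the gap is the same, 1.9 kcal/mol.

How often such an estimate holds was counted on some computed cases of the class; for further cases it may hold less often.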